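We start at the reactant end of the path, with both partners on the board and every bond as drawn. The whole change reads `C=C/[CH:9]=[N+:5](\C)[CH2-:4].C[C:8](CC#N)=[CH2:6]>>C=C[C@@H:9]1[N:5](C)[CH2:4][C@:8](C)(CC#N)[CH2:6]1`. The step drawn here, read from left to right, is a 1,3-dipolar cycloaddition of an azomethine ylide to an alkene.

Let us take the left side slowly. In the partner that holds nitrogen, N5 carries a formal positive charge and a methyl group. N5 has a double bond to C9 and a single bond to C4, and C4 is a methylene end with a formal negative charge. C9 also bears a vinyl group. In the other partner, the alkene, C6 is a methylene end with a double bond to C8, and C8 bears a methyl group and a methylene that carries the cyano group.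

Now we read the right side. We count a five-membered ring, running through N5, C4, C8, C6 and C9, and the vinyl group is still on C9. Each end of the nitrogen partner has met one carbon of the alkene: C9 meets C6, and C4 meets C8. So two new bonds are needed, C9-C6 and C4-C8. C9-N5 drops to a single bond, and C6-C8 drops to a single bond. The path we follow on the board is the exo one.

We need two conventions before we put up any numbers. Here, unless something else is named, an energy here is an electronic energy at B3LYP-D3(BJ)/def2-SVP in the gas phase and a barrier is counted from the complex of the two partners. Also, bond orders are Wiberg bond orders in the IAO basis.

Where do C9-C6 and C4-C8 stand at our opening point of the path? 25% into the stretch of the path in which the bonds change, the electronic energy at B3LYP-D3(BJ)/def2-SVP in the gas phase stands at 4.4 kcal/mol above the complex of the two partners; C9-C6 is 2.52 Å long (bond order 0.17), C4-C8 is 2.54 Å long (0.17).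

Where does the transition state lie? The transition state lies at 38% of the stretch of the path in which the bonds change.

How high is it? The climb comes out as a 5.4 kcal/mol barrier at B3LYP-D3(BJ)/def2-SVP in the gas phase, in electronic energy, above the complex of the two partners. Beside it stands a 6.3 kcal/mol barrier at ωB97M-V/def2-TZVP//B3LYP-D3(BJ)/def2-SVP in the gas phase, in electronic energy, above the complex of the two partners.

Is this transition state early or late? Early or late is judged here by the bond orders: on average the two forming bonds have come 27% of their way at the transition state (early under 40%, late over 60%), which makes it early; the place on the way, in per cent of the stretch, is a second measure. Along the path the bonds change in one stage.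

Now we return to C9-C6 and C4-C8, on the far side of the transition state. 75% into the stretch of the path in which the bonds change, the electronic energy at B3LYP-D3(BJ)/def2-SVP in the gas phase stands at 12.1 kcal/mol below the complex of the two partners; C9-C6 is 1.99 Å long (bond order 0.73), C4-C8 is 1.91 Å long (0.76). The point at 75% of that stretch is not the path's end: its energy stands 33.4 kcal/mol above the minimum at the product end of the path. For the two ends of the path, the calculation gives a -45.5 kcal/mol reaction energy at B3LYP-D3(BJ)/def2-SVP in the gas phase, in electronic energy, between the minima at the two ends of the path. For steps of this kind the more reliable ωB97M-V/def2-TZVP puts the reaction energy about 9 kcal/mol lower than B3LYP-D3(BJ)/def2-SVP does, which would make it about -54 kcal/mol for this step.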